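`C=C[C:4]#[N+:2][O-:7].COC[C:3](C(F)F)=[O:8]`

The ring to keep in mind: at the saddle point the reacting atoms C4, N2, O7, C3 and O8 form a ring of five atoms. The step as drawn, with labels on those atoms: `C=C[C:4]#[N+:2][O-:7].COC[C:3](C(F)F)=[O:8]>>C=C[C:4]1=[N:2][O:7][C@@:3](COC)(C(F)F)[O:8]1`. The step drawn here, read from left to right, is a 1,3-dipolar cycloaddition of a nitrile oxide to a carbonyl group.

The nitrile oxide is `C=C[C:4]#[N+:2][O-:7]`. Three of its atoms react, and they form a chain: C4 is triple-bonded to N2, and N2 is singly bonded to O7. N2 carries the formal plus charge and O7 the formal minus charge. A vinyl group stands on C4. Its two carbons carry no labels, and none of their bonds is on my list of changes. N2 has no other neighbours beyond C4 and O7, and O7 has none beyond N2.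

The carbonyl partner is `COC[C:3](=[O:8])C(F)F`, a ketone. C3 is double-bonded to O8 and carries two different carbon groups: a methoxymethyl group, attached through its methylene end, and a difluoromethyl group, which is one carbon with two fluorines and one hydrogen. O8 has no neighbour beyond C3.

Now the bonds. Two bonds form, both between the two molecules: C4-O8 and O7-C3. Note the pairing: the carbonyl oxygen goes to the nitrile carbon, and the oxide oxygen goes to the carbonyl carbon. C4-N2 goes from a triple bond to a double bond, and O8-C3 drops to a single bond. The formal charges on N2 and O7 are absent from the product.

New in `C=C[C:4]1=[N:2][O:7][C@@:3](COC)(C(F)F)[O:8]1` is a five-membered ring containing two oxygens and one carbon-nitrogen double bond. C3 now bears O7, O8, the methoxymethyl group and the difluoromethyl group, four different substituents, and it is drawn as one configuration. C4 bears O8, the double bond to N2 and the vinyl group.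

Counted from the separated molecules; in this class two molecules meet at the saddle point; all at B3LYP-D3(BJ)/def2-SVP, geometries and harmonic frequencies too, as ideal gases at 298.15 K and 1 atm each. A Gibbs free energy of activation adds to the electronic barrier the changes in zero-point energy, thermal enthalpy and, times minus the temperature, entropy. The barrier goes from 4.9 kcal/mol in electronic energy to 18.8 kcal/mol in free energy: by +13.9 kcal/mol. By itself the entropy term is +13.5 kcal/mol: two molecules that moved freely are one unit at the saddle point, and that motion is now vibration. In the 47 reactions counted for this class the median correction is +13.7 kcal/mol, four in five from +12.7 kcal/mol to +14.8 kcal/mol; here it lies inside that range. Adding 13.7 kcal/mol to the electronic barrier of each of these reactions gave the one in free energy to within 1.1 kcal/mol in at least four cases in five: the margin to keep. For this reaction the sum is 18.6 kcal/mol, the computed barrier 18.8 kcal/mol: a gap of 0.2 kcal/mol, inside the margin.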